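The bonds to make and break are those of `N#CC[C@:4]1(c2ccccc2)[CH2:6][C:3](=O)[O:9]1>>N#CC[C:4](c1ccccc1)=[CH2:6].O=[C:3]=[O:9]`: C6-C3 and C4-O9 break, C6-C4 rises to a double bond, and O9-C3 rises to a double bond. In the reactant, C4, C6, C3 and O9 close a four-membered ring, with C3 as the carbonyl carbon; C4 also carries the phenyl ring and the cyanomethyl group. On the product side, C4 and C6 are the two carbons of the alkene `C=C(CC#N)c1ccccc1`, and C3 and O9 stand in `O=C=O`.

The step drawn here, read from left to right, is a loss of carbon dioxide from a beta-lactone ([2+2] cycloreversion to an alkene).

The saddle point and the minima on both sides were optimised at B3LYP-D3(BJ)/def2-SVP, and every other level named below is a single point on those geometries. Three things are open: how high is the barrier at the level of the geometries, what do the other levels give, and how far does each stand from the first number? Start with the height. Energies are given in electronic energy at B3LYP-D3(BJ)/def2-SVP in the gas phase, unless something else is named, and a barrier is counted from the reactant at its lowest located minimum. For this step, the calculation finds a 33.1 kcal/mol barrier in electronic energy above the reactant at its lowest located minimum at B3LYP-D3(BJ)/def2-SVP in the gas phase.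

What do the other levels give for the same saddle point? Two of them share a functional and differ in basis set. One of this pair gives a 43.3 kcal/mol barrier in electronic energy above the reactant at its lowest located minimum at M06-2X/6-31G(d)//B3LYP-D3(BJ)/def2-SVP in the gas phase. The other member of the pair gives a 40.4 kcal/mol barrier in electronic energy above the reactant at its lowest located minimum at M06-2X/6-311+G(d,p)//B3LYP-D3(BJ)/def2-SVP in the gas phase. A third level, with a functional of its own, comes to a 35.7 kcal/mol barrier in electronic energy above the reactant at its lowest located minimum at PBE0-D3(BJ)/def2-TZVP//B3LYP-D3(BJ)/def2-SVP in the gas phase. Two levels are left. One of these carries a 40.3 kcal/mol barrier in electronic energy above the reactant at its lowest located minimum at ωB97M-V/def2-TZVP//B3LYP-D3(BJ)/def2-SVP in the gas phase. The other carries a 38.1 kcal/mol barrier in electronic energy above the reactant at its lowest located minimum at ωB97X-D/6-311+G(d,p)//B3LYP-D3(BJ)/def2-SVP in the gas phase.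

What then is the balance between the two sides of the step, with the product molecules apart? The starting entry is a -8.8 kcal/mol reaction energy in electronic energy between the separate, relaxed molecules of the two sides at B3LYP-D3(BJ)/def2-SVP in the gas phase. The pair that shares a functional has a -3.6 kcal/mol reaction energy in electronic energy between the separate, relaxed molecules of the two sides at M06-2X/6-31G(d)//B3LYP-D3(BJ)/def2-SVP in the gas phase. Its other member has a -8.7 kcal/mol reaction energy in electronic energy between the separate, relaxed molecules of the two sides at M06-2X/6-311+G(d,p)//B3LYP-D3(BJ)/def2-SVP in the gas phase. The third level has a -6.7 kcal/mol reaction energy in electronic energy between the separate, relaxed molecules of the two sides at PBE0-D3(BJ)/def2-TZVP//B3LYP-D3(BJ)/def2-SVP in the gas phase. The two levels left have a -7.8 kcal/mol reaction energy in electronic energy between the separate, relaxed molecules of the two sides at ωB97M-V/def2-TZVP//B3LYP-D3(BJ)/def2-SVP in the gas phase and a -8.6 kcal/mol reaction energy in electronic energy between the separate, relaxed molecules of the two sides at ωB97X-D/6-311+G(d,p)//B3LYP-D3(BJ)/def2-SVP in the gas phase.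

How far does each single point stand from the barrier at the level of the geometries? Within the pair that shares a functional, in electronic energy in the gas phase, the change from B3LYP-D3(BJ)/def2-SVP to M06-2X/6-31G(d)//B3LYP-D3(BJ)/def2-SVP raises the barrier, counted from the reactant at its lowest located minimum, by 10.2 kcal/mol. For the other member of the pair, in electronic energy in the gas phase, the change from B3LYP-D3(BJ)/def2-SVP to M06-2X/6-311+G(d,p)//B3LYP-D3(BJ)/def2-SVP raises the barrier, counted from the reactant at its lowest located minimum, by 7.3 kcal/mol. For the third level, in electronic energy in the gas phase, the change from B3LYP-D3(BJ)/def2-SVP to PBE0-D3(BJ)/def2-TZVP//B3LYP-D3(BJ)/def2-SVP raises the barrier, counted from the reactant at its lowest located minimum, by 2.6 kcal/mol. Of the two levels left, the one comes first: in electronic energy in the gas phase, the change from B3LYP-D3(BJ)/def2-SVP to ωB97M-V/def2-TZVP//B3LYP-D3(BJ)/def2-SVP raises the barrier, counted from the reactant at its lowest located minimum, by 7.2 kcal/mol. For the remaining one, in electronic energy in the gas phase, the change from B3LYP-D3(BJ)/def2-SVP to ωB97X-D/6-311+G(d,p)//B3LYP-D3(BJ)/def2-SVP raises the barrier, counted from the reactant at its lowest located minimum, by 5.0 kcal/mol.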